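The reacting ring of `C[n:6]1[n:5][n:7][c:2](-c2ccc(-c3ccc([N+](=O)[O-])cc3)o2)[n:9]1` has five atoms: N6, N5, N7, C2 and N9 in that order, with N9 closing back onto N6. A methyl group sits on N6. C2 carries a furan ring, and the other carbon next to the furan oxygen bears a phenyl ring with a nitro group opposite the furan. N6 thus has N5 and N9 as ring neighbours, while C2 has N7 and N9.

The step as drawn is `C[n:6]1[n:5][n:7][c:2](-c2ccc(-c3ccc([N+](=O)[O-])cc3)o2)[n:9]1>>C[N-:6][N+:9]#[C:2]c1ccc(-c2ccc([N+](=O)[O-])cc2)o1.[N:5]#[N:7]`.

The step drawn here, read from left to right, is a loss of dinitrogen from a 2,5-disubstituted tetrazole to a nitrile imine.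

Two bonds of the ring break, C2-N7 and N6-N5, and N5 and N7 leave as a molecule of their own, `[N:5]#[N:7]`. The drawn products show N5-N7 and C2-N9 as triple bonds. The remaining molecule, `C[N-:6][N+:9]#[C:2]c1ccc(-c2ccc([N+](=O)[O-])cc2)o1`, has the methyl group on a negatively charged N6, which is joined to a positively charged N9, and the furan stays on C2.

How high is the saddle point between these two ends of the path? From which point is that height counted? And what becomes of the number when the same geometries are taken to other levels of theory?

Unless something else is named, an energy here is an electronic energy at ωB97M-V/def2-TZVP on geometries from B3LYP-D3(BJ)/def2-SVP in the gas phase, and a barrier is counted from the reactant at its lowest located minimum.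

The calculation finds a 52.2 kcal/mol barrier in electronic energy above the reactant at its lowest located minimum at ωB97M-V/def2-TZVP//B3LYP-D3(BJ)/def2-SVP in the gas phase.

One molecule enters the step, so the count has no pair of partners to start from. The path does have a reactant end, though, and the minimum there is a starting point of its own. That count yields a 52.2 kcal/mol barrier in electronic energy above the minimum at the reactant end of the path at ωB97M-V/def2-TZVP//B3LYP-D3(BJ)/def2-SVP in the gas phase.

Now the level of theory. The geometries stay fixed while the method for the energy changes.

The barrier in electronic energy above the reactant at its lowest located minimum in the gas phase, always with the saddle point and the minima on both sides as optimised at B3LYP-D3(BJ)/def2-SVP, comes to 44.0 kcal/mol at B3LYP-D3(BJ)/def2-SVP, 53.0 kcal/mol at M06-2X/6-31G(d), 51.8 kcal/mol at ωB97X-D/6-311+G(d,p), 52.3 kcal/mol at ωB97X-D/def2-TZVP and 52.2 kcal/mol at ωB97M-V/def2-TZVP.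

The level of the geometries also serves as a reference for the others. In electronic energy in the gas phase, the change from B3LYP-D3(BJ)/def2-SVP to M06-2X/6-31G(d)//B3LYP-D3(BJ)/def2-SVP raises the barrier, counted from the reactant at its lowest located minimum, by 9.0 kcal/mol. Likewise, in electronic energy in the gas phase, the change from B3LYP-D3(BJ)/def2-SVP to ωB97X-D/6-311+G(d,p)//B3LYP-D3(BJ)/def2-SVP raises the barrier, counted from the reactant at its lowest located minimum, by 7.8 kcal/mol. And in electronic energy in the gas phase, the change from B3LYP-D3(BJ)/def2-SVP to ωB97X-D/def2-TZVP//B3LYP-D3(BJ)/def2-SVP raises the barrier, counted from the reactant at its lowest located minimum, by 8.3 kcal/mol.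

Where does the path end, once the ring is open and dinitrogen has left?

The step comes with a reaction energy in electronic energy between the minima at the two ends of the path at B3LYP-D3(BJ)/def2-SVP in the gas phase that comes to 22.1 kcal/mol.

The path ends on a reaction energy in electronic energy between the minima at the two ends of the path at ωB97M-V/def2-TZVP//B3LYP-D3(BJ)/def2-SVP in the gas phase that comes to 24.3 kcal/mol.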